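Question: how high is the barrier for loss of carbon monoxide from `C#CCC(=O)C#N`, and how does that number depend on the level at which it is evaluated?

Answer. With labels the reactant reads `N#[C:4][C:5](=[O:1])[CH2:8][C:3]#[CH:7]`. The carbonyl carbon C5 carries three things: the oxygen O1, the cyano carbon C4 and the methylene carbon C8. C8 in turn is bonded to C3, and C3 is joined by a triple bond to the terminal carbon C7, which bears one hydrogen. The products are `N#[C:4][CH:7]=[C:3]=[CH2:8]` and `[O+:1]#[C-:5]`. For C5 and O1 to leave as carbon monoxide, C5-C4 breaks and C5-C8 breaks. The cyano group ends up on the former alkyne terminus, so C7-C4 forms. In the carbon chain that remains, C3-C7 drops to a double bond and C8-C3 rises to a double bond, which gives the allene; in the departing carbon monoxide, C5-O1 rises to a triple bond. At the saddle point the atoms C4, C5, C8, C3 and C7 make up a ring of five reacting atoms, while O1 stands outside that ring, attached to C5.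

The saddle point and the minima on both sides were optimised at B3LYP-D3(BJ)/def2-SVP in the gas phase; the other levels are single points on those structures. What does the dispersion term do to the barrier? What does the change to the other level do to it? How high is the barrier at each level?

As a convention, energies are given in electronic energy at B3LYP-D3(BJ)/def2-SVP in the gas phase, unless something else is named, and a barrier is counted from the minimum at the reactant end of the path.

The shifts are taken before the barriers. For the dispersion term, at B3LYP-D3(BJ)/def2-SVP, in electronic energy, the D3(BJ) dispersion term lowers the barrier, counted from the minimum at the reactant end of the path, by 1.1 kcal/mol. For the remaining level, set against B3LYP-D3(BJ)/def2-SVP, ωB97M-V/def2-TZVP//B3LYP-D3(BJ)/def2-SVP raises the barrier, counted from the minimum at the reactant end of the path, by 8.7 kcal/mol, both in electronic energy in the gas phase.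

Now the barriers themselves: with the saddle point and the minima on both sides kept as optimised at B3LYP-D3(BJ)/def2-SVP, the barrier in electronic energy above the minimum at the reactant end of the path in the gas phase comes to 39.8 kcal/mol at B3LYP-D3(BJ)/def2-SVP, 40.9 kcal/mol at B3LYP/def2-SVP and 48.5 kcal/mol at ωB97M-V/def2-TZVP.

What remains is the energy balance of the step. The geometry's own level yields a -5.2 kcal/mol reaction energy in electronic energy between the minima at the two ends of the path at B3LYP-D3(BJ)/def2-SVP in the gas phase. Leaving out the dispersion term, the calculation has a -6.1 kcal/mol reaction energy in electronic energy between the minima at the two ends of the path at B3LYP/def2-SVP//B3LYP-D3(BJ)/def2-SVP in the gas phase. The single points at the third level give a -9.0 kcal/mol reaction energy in electronic energy between the minima at the two ends of the path at ωB97M-V/def2-TZVP//B3LYP-D3(BJ)/def2-SVP in the gas phase.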